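`CC/[CH:8]=[CH:6]/[CH:2]=[O:4].CO/[CH:3]=[CH:9]\C`

On the board we have an ethyl group on C8, a methyl group on C9, a methoxy group on C3, and O4 doubly bonded to C2 at the other end of the chain: `CC/[CH:8]=[CH:6]/[CH:2]=[O:4].CO/[CH:3]=[CH:9]\C>>CC[C@@H:8]1[CH:6]=[CH:2][O:4][C@@H:3](OC)[C@H:9]1C`. Reading from left to right, C8-C9 and O4-C3 are new bonds, and a ring of six atoms closes. C6-C2 rises to a double bond, while C8-C6, C2-O4 and C9-C3 each drop to a single bond. The step drawn here, read from left to right, is a hetero-Diels-Alder reaction of a heterodiene with an alkene.

What should we make of these groups before any energy goes up? The forecaster reasoned that the carbonyl group would make the chain electron poor and that the methoxy group would make the other partner electron rich. That polarity match should lower the barrier. The alkyl groups on C8 and C9 should work against it, since those two carbons must approach each other. The forecaster assumed a small further cost for turning the chain about C6-C2. The forecaster judged the trade of two pi bonds for two sigma bonds to be favourable, and it thought the new acetal carbon would help. It expected the lost conjugation and the substitution at the new stereocentres to temper that gain, so the step should run clearly downhill by a moderate amount.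

The saddle point we want is the exo one, with the reacting atoms in a ring of six. Before any height goes on the board, we agree that unless something else is named, an energy here is an electronic energy at ωB97M-V/def2-TZVP on geometries from B3LYP-D3(BJ)/def2-SVP in the gas phase and a barrier is counted from the separated molecules. For the climb to that saddle point, the calculation gives a 21.1 kcal/mol barrier in electronic energy above the separated molecules at ωB97M-V/def2-TZVP//B3LYP-D3(BJ)/def2-SVP in the gas phase. As for the height of the climb, the blind forecast of 25.0 kcal/mol for the barrier in electronic energy above the separated molecules at ωB97M-V/def2-TZVP//B3LYP-D3(BJ)/def2-SVP in the gas phase lies 3.9 kcal/mol over the calculated value.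

Now we ask where the count starts. The two partners also form a complex, and counting from it we find a 25.0 kcal/mol barrier in electronic energy above the complex of the two partners at ωB97M-V/def2-TZVP//B3LYP-D3(BJ)/def2-SVP in the gas phase. Counted from the complex of the two partners the barrier in electronic energy at B3LYP-D3(BJ)/def2-SVP in the gas phase is 7.0 kcal/mol higher than counted from the separated molecules. The depth of the complex is no sharp number here: in a double-zeta basis close partners borrow each other's basis functions, and that lowers both the complex and the transition state by a few kcal/mol against the separated molecules.

Next we turn to the method. Keeping the structures of the saddle point and of the minima on both sides as B3LYP-D3(BJ)/def2-SVP gave them, the barrier in electronic energy above the separated molecules in the gas phase is 14.5 kcal/mol at B3LYP-D3(BJ)/def2-SVP, 17.4 kcal/mol at M06-2X/6-31G(d), 13.1 kcal/mol at PBE0-D3(BJ)/def2-SVP, 16.9 kcal/mol at PBE0-D3(BJ)/def2-TZVP and 21.1 kcal/mol at ωB97M-V/def2-TZVP. Set against the geometry's own level, going from B3LYP-D3(BJ)/def2-SVP to M06-2X/6-31G(d)//B3LYP-D3(BJ)/def2-SVP, in electronic energy in the gas phase, raises the barrier, counted from the separated molecules, by 2.9 kcal/mol. In the same comparison, going from B3LYP-D3(BJ)/def2-SVP to PBE0-D3(BJ)/def2-SVP//B3LYP-D3(BJ)/def2-SVP, in electronic energy in the gas phase, lowers the barrier, counted from the separated molecules, by 1.4 kcal/mol. On the same footing, going from B3LYP-D3(BJ)/def2-SVP to PBE0-D3(BJ)/def2-TZVP//B3LYP-D3(BJ)/def2-SVP, in electronic energy in the gas phase, raises the barrier, counted from the separated molecules, by 2.4 kcal/mol.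

Where does the step lead? We begin with a reaction energy that comes to -25.3 kcal/mol in electronic energy between the minima at the two ends of the path at B3LYP-D3(BJ)/def2-SVP in the gas phase. Next comes a reaction energy that comes to -29.6 kcal/mol in electronic energy between the minima at the two ends of the path at ωB97M-V/def2-TZVP//B3LYP-D3(BJ)/def2-SVP in the gas phase. The board then carries a reaction energy that comes to -33.8 kcal/mol in electronic energy between the separate, relaxed molecules of the two sides at ωB97M-V/def2-TZVP//B3LYP-D3(BJ)/def2-SVP in the gas phase. The blind forecast of -18.0 kcal/mol for the reaction energy in electronic energy between the separate, relaxed molecules of the two sides at ωB97M-V/def2-TZVP//B3LYP-D3(BJ)/def2-SVP in the gas phase lies 15.8 kcal/mol over the calculated value.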